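In `C[CH:6]=[C:9]=O.c1csc([CH:2]=[O:4])c1>>C[C@@H:6]1[C:9](=O)[O:4][C@H:2]1c1cccs1`, a methyl group and one hydrogen sit on C6 of the ketene, and a thiophene ring and one hydrogen sit on C2 of the aldehyde, with C2 attached to the ring carbon next to sulfur. As drawn, from left to right, this step is a [2+2] cycloaddition of a ketene with a carbonyl compound to a beta-lactone.

On the left stand two separate molecules. The ketene `C[CH:6]=[C:9]=O` has a run of three heavy atoms joined by two double bonds: C6 to C9, and C9 to an oxygen that carries no label. C9 bears no hydrogen. The aldehyde `[O:4]=[CH:2]c1cccs1` has its carbonyl group, C2 double-bonded to O4, on the thiophene ring. On the right stands one molecule, `C[C@@H]1C(=O)O[C@H]1c1cccs1`, and it contains a four-membered ring of three carbons and one oxygen.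

Two bonds form. The new bond C6-C2 joins the methyl-bearing carbon of the ketene to the aldehyde carbon. The new bond C9-O4 joins the central carbon of the ketene to the aldehyde oxygen. C6-C9 drops to a single bond. C2-O4 drops to a single bond. The unlabelled oxygen on C9 becomes the carbonyl oxygen of an ester group whose second oxygen is O4. C6 and C2 each carry four different groups in the product, and the drawing fixes the configuration at both.

Both reaction energies are differences between the separate, relaxed molecules of the two sides, product side less reactant side; the class is one in which two molecules become one; the geometries, the harmonic frequencies and the energies all come from one level, B3LYP-D3(BJ)/def2-SVP in the gas phase; free energies are for ideal gases at 298.15 K, each species at 1 atm. The correction of this step is +17.0 kcal/mol: its reaction energy is -28.2 kcal/mol in electronic energy and -11.2 kcal/mol in free energy. The entropy term alone comes to +13.7 kcal/mol: the product is one molecule where two moved and turned freely, and that motion is now vibration; the remaining +3.3 kcal/mol of the correction comes from zero-point energy and thermal enthalpy. Whatever the class, over 22,021 computed steps in which two molecules become one, the largest with 28 non-hydrogen atoms, the median correction is +18.1 kcal/mol, four in five from +16.1 kcal/mol to +19.7 kcal/mol; a step of an unknown class can go by this: add 18.1 kcal/mol to its electronic reaction energy, give or take 2.0 kcal/mol. That count is mostly of cycloadditions, though, and a whole class of any kind can lie outside its margin, often at about 15 kcal/mol. In this class by itself 383 steps are counted: a median correction of +18.2 kcal/mol, with four in five from +17.1 kcal/mol to +19.0 kcal/mol; this step's own correction lies under that range. The finer rule puts the reaction energy in free energy of a further step of the class at its electronic reaction energy plus 18.2 kcal/mol, margin 1.1 kcal/mol (how far that range reaches from its median); it is the correction's spread that the margin measures: how accurate the reaction energy is at this level is another matter. The coarser rule, worked on this step, gives -10.1 kcal/mol where the calculation has -11.2 kcal/mol: 1.1 kcal/mol apart, inside the coarser rule's margin of 2.0 kcal/mol. Worked with the class's median, -28.2 kcal/mol plus 18.2 kcal/mol comes to -10.0 kcal/mol, 1.2 kcal/mol from the computed -11.2 kcal/mol, outside the class's margin of 1.1 kcal/mol; the nearer estimate is the coarser one.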